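The starting material is an open chain: a ketoxime whose carbon carries a methyl group and a methylene group, the methylene leading to an N-methyl urea nitrogen. The product is an aziridine, a ring of three atoms, with an N-hydroxy urea on its quaternary carbon. Here is the whole change: `C/[C:5](C[N:1](C)[C:7](N)=O)=[N:4]/O>>C[C@@:5]1([N:4](O)[C:7](N)=O)C[N:1]1C`. N1-C5 forms, C7-N4 forms, and N1-C7 breaks.

In the order reactant end of the path, transition state, product end, the bonds that change have these Wiberg orders (IAO basis, at B3LYP-D3(BJ)/def2-SVP): N1-C5 0.03, 0.72, 0.96; C7-N4 0.00, 0.30, 1.05; N1-C7 1.11, 0.72, 0.00; C5-N4 1.84, 1.13, 0.94.

N1-C5 is the bond that closes the aziridine, from the methylated nitrogen to the oxime carbon; C7-N4 ties the carbonyl carbon of the carbamoyl group to the oxime nitrogen. In the calculation, at the transition state N1-C5, which forms, has gone through 74% of its change in bond order, the most among the bonds that form or break, and C7-N4, which forms, through 28%, the least. The transition state has a single imaginary frequency of 423i cm-1; of the stretching of the three forming and breaking bonds in that mode C7-N4 makes up the largest share, 66%.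

Again reactant end, transition state, product end of the path: the labelled atoms' IAO charges, at B3LYP-D3(BJ)/def2-SVP, in e: C5 0.14, 0.25, 0.20; N4 -0.13, -0.38, -0.09; C7 0.49, 0.50, 0.50; N1 -0.21, -0.08, -0.27.

N4 is the oxime nitrogen, with the hydroxyl group on one side and C5 on the other; N1 is the nitrogen that bears a methyl group, the methylene group and, in the starting material, the carbamoyl group. The computed charges show that of the three places it is at the transition state that N4 is most negative: by 0.25 e against the reactant end of the path, by 0.29 e against the product end; of the three places it is at the transition state that N1 is most positive: by 0.13 e against the reactant end of the path, by 0.19 e against the product end. Signs left aside, there is more charge on the labelled atoms at the transition state than at the reactant end of the path or at the product end.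

Reactant end of the path, transition state, product end: in that order, the sum of the Wiberg orders of the changing bonds that end at one atom: N4 (C7-N4 and C5-N4): 1.84, 1.43, 1.99, the transition state's the lowest of the three; N1 (N1-C5 and N1-C7): 1.14, 1.44, 0.96, the transition state's the highest of the three. Lowest at the transition state, by 0.10 or more against both ends, in 95, neither lowest nor highest by that much in 5, highest in 0: that is how the sum of the orders of an atom's changing bonds stands in every 100 labelled atoms, in the steps computed for this set as this one was, that have two or more such bonds and are more negative at the transition state than at either end of the path; N4 is among the 95 with the lowest sum at the transition state.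

For the carbamoyl group to pass from N1 to N4 through the ring of four reacting atoms, the calculation gives a 75.9 kcal/mol barrier in electronic energy above the minimum at the reactant end of the path at ωB97M-V/def2-TZVP//B3LYP-D3(BJ)/def2-SVP in the gas phase.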